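`C[C:5]1=[CH:3][CH:4]=[C:7](c2cc(F)cc(F)c2)[CH2:6][S:1](=O)(=O)[CH2:10]1>>C[C:5](/[CH:3]=[CH:4]\[C:7](c1cc(F)cc(F)c1)=[CH2:6])=[CH2:10].O=[S:1]=O`

`C[C:5]1=[CH:3][CH:4]=[C:7](c2ccc(Cl)cc2)[CH2:6][S:1](=O)(=O)[CH2:10]1>>C[C:5](/[CH:3]=[CH:4]\[C:7](c1ccc(Cl)cc1)=[CH2:6])=[CH2:10].O=[S:1]=O`

Read from left to right, both reactions drawn here are of one class: each is a cheletropic loss of sulfur dioxide from a 2,7-dihydrothiepine 1,1-dioxide to a hexa-1,3,5-triene whose middle double bond is cis along the chain.

The 3,5-difluorophenyl member and the 4-chlorophenyl member share one core. In each, the reactant is a seven-membered ring of S1, C6, C7, C4, C3, C5 and C10, in which S1 carries two oxygen atoms and is bonded to the methylene carbons C6 and C10. Double bonds stand at C3-C5 and C7-C4, and a methyl group sits on C5. In both members two bonds break, C6-S1 and C10-S1, and no new bond forms between atoms that were previously unbonded. C6-C7, C4-C3 and C5-C10 each rise to a double bond, while C7-C4 and C3-C5 each drop to a single bond.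

The one group that is changed is the aryl group on C7. C7 neither gains nor loses a neighbouring atom, and it stands next to C6, which loses its bond to S1. In the 3,5-difluorophenyl member, this aryl group is a phenyl ring with two fluorine atoms, each separated by one ring carbon from the carbon attached to C7. In the 4-chlorophenyl member, it is a phenyl ring with one chlorine atom, opposite that attached carbon. The products in each member are sulfur dioxide and a triene with methylene ends at C6 and C10, the methyl group on C5 and the aryl group on C7.

No structure is optimised anew for either level: the geometries are those of B3LYP-D3(BJ)/def2-SVP; the zero of both barriers is the reactant at its lowest located minimum; the kind of energy and the medium stay the same throughout: electronic energy, in the gas phase; a gap is called only where it is larger than 1.0 kcal/mol.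

The 3,5-difluorophenyl member's barrier stands at 22.7 kcal/mol and the 4-chlorophenyl member's at 23.2 kcal/mol at B3LYP-D3(BJ)/def2-SVP: the two lie 0.5 kcal/mol apart, too close to call.

At ωB97M-V/def2-TZVP the calculation gives 38.5 kcal/mol for the 3,5-difluorophenyl member and 39.7 kcal/mol for the 4-chlorophenyl member; between the two lies a gap of 1.2 kcal/mol, the 3,5-difluorophenyl member being the lower.

Set against B3LYP-D3(BJ)/def2-SVP, ωB97M-V/def2-TZVP moves the 3,5-difluorophenyl member's barrier by +15.8 kcal/mol and the 4-chlorophenyl member's by +16.5 kcal/mol; the gap between the two, counted as the 4-chlorophenyl member's barrier less the 3,5-difluorophenyl member's, changes from +0.5 kcal/mol to +1.2 kcal/mol, by 0.7 kcal/mol.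

Across 128 counted pairs of 92 reactions in this class, the same change of level moves a barrier by 17.0 kcal/mol in the median and a pair's gap by 0.4 kcal/mol, sizes without sign; eight of ten gaps move by 0.6 kcal/mol or less; the order that is called at B3LYP-D3(BJ)/def2-SVP, in 67 pairs, stands at ωB97M-V/def2-TZVP in 59, is turned round in none and is too close to call in 8; this pair is one of those counted.

Turning to a further pair of the class, the gap at ωB97M-V/def2-TZVP is estimated as the gap at B3LYP-D3(BJ)/def2-SVP, plus or minus 0.6 kcal/mol in eight cases of ten; a barrier by itself moves by 17.0 kcal/mol in the median, at least twice as far as a gap (0.4 kcal/mol); none of these numbers says how accurate either level is.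

Here the gap moves by 0.7 kcal/mol and so lies beyond the 0.6 kcal/mol that eight of ten keep; the order of the two is too close to call at B3LYP-D3(BJ)/def2-SVP and called at ωB97M-V/def2-TZVP, with the 3,5-difluorophenyl member the lower.

How often such an estimate holds was counted on some computed cases of the class; for further cases it may hold less often.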